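In `FC(F)(F)[N+:7]([CH-:2][CH:5]=[CH2:3])=[CH2:9]>>FC(F)(F)[N:7]1[CH:2]=[CH:5][CH2:3][CH2:9]1`, the one bond to be made is C9-C3, and the bonds to be given up are the second bonds of the double bonds N7-C9 and C5-C3. The step drawn here, read from left to right, is a 1,5-electrocyclisation of a C-vinyl azomethine ylide. The reactant is an open chain of five heavy atoms, C9, N7, C2, C5 and C3, with a trifluoromethyl group as its one substituent, attached through its carbon to N7. N7 carries a formal positive charge and has three partners: the trifluoromethyl group and C2 through single bonds, and the methylene end C9 through a double bond. C2 carries a formal negative charge and one hydrogen, and it stands between N7 and C5. C5 bears one hydrogen and is joined by a single bond to C2 and by a double bond to C3, the other methylene end of the chain. The two formal charges cancel, so the reactant is neutral overall, as is the product. C9 and C3 each bear two hydrogens and no other substituent. The fluorines stand on the carbon of the trifluoromethyl group, which lies outside the bonds that change. In the step, C9-C3 forms and joins the two chain ends. N7-C9 drops to a single bond, C5-C3 drops to a single bond, and C2-C5 rises to a double bond. The product has a new five-membered ring of N7, C2, C5, C3 and C9, with its one double bond at C2-C5. C3 and C9 are now methylene groups of the ring, N7 bears three single bonds, and the formal charges at N7 and C2 are gone. Barriers from the reactant at its lowest located minimum, in electronic energy, in the gas phase, on geometries optimised at B3LYP-D3(BJ)/def2-SVP. This step's barrier reads 6.4 kcal/mol at M06-2X/def2-TZVP and 4.7 kcal/mol at ωB97M-V/def2-TZVP, a move by -1.7 kcal/mol. Eight of ten of the 49 steps of its class computed alike show a move between -2.4 kcal/mol and -1.4 kcal/mol, with a median of -1.7 kcal/mol: this step lies inside that span. The barrier at M06-2X/def2-TZVP with the class's median added came within 0.7 kcal/mol of the barrier at ωB97M-V/def2-TZVP in eight of ten or more of these steps: allow for as much on a next step of the class. On this step itself 6.4 kcal/mol with the median added gives 4.7 kcal/mol, 0.0 kcal/mol from the 4.7 kcal/mol at ωB97M-V/def2-TZVP: within that allowance; taken as it is, the barrier at M06-2X/def2-TZVP misses that at ωB97M-V/def2-TZVP by 1.7 kcal/mol; this step is one of the 49 steps counted.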